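Look at the step on the board with me: `c1(O)cccc2c1C(C[C@H]([C@H]2[OH:8])C)=O.C1CN(CC1)c1cc[n+:6](cc1)[C:7](C(C)C)=O.O=C(C(C)C)[O-:2]>>Oc1cccc2c1C(=O)C[C@H]([C@H]2[O:8][C:7](=O)C(C)C)C.CC(C(=O)[OH:2])C.c1c(N2CCCC2)cc[n:6]c1`. The forecaster's first thought was that in the gas phase the isobutyrate would sit tight against the cation. The forecaster was given the drawings, the bonds that change, the method and the questions, and no number. As drawn, the step is an acyl transfer from an acyl pyridinium ion to an alcohol, with a carboxylate taking the proton.

What can you read off the drawing yourself? The substrate is a six-membered ring fused to a benzene ring, and it carries a ketone and a methyl group. O8 belongs to the hydroxyl group on the ring carbon next to the benzene ring, and H8 is its hydrogen. A second hydroxyl group sits on the benzene ring. C7 is the carbonyl carbon of the isobutyryl group and is bonded to N6, the positively charged ring nitrogen. O2 carries the negative charge of the isobutyrate. What has to change? O8-C7 forms and H8-O2 forms, while C7-N6 breaks and O8-H8 breaks.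

What would all this cost? The forecaster reasoned that the main cost would be separating charge within the ion pair and pyramidalising the carbonyl carbon. It argued that the cationic carbonyl would be highly electrophilic. It also thought that neutralising the charge in the products would pull the reaction strongly downhill. The forecaster concluded with a figure for the barrier above the ion pair.

And the proton? The forecaster reasoned that an alkoxide would be much more basic than a carboxylate, so the proton could not leave well ahead of carbon-oxygen bond formation. It expected substantial proton transfer all the same, because developing oxonium character on O8 would make H8 very acidic. It expected H8 to lie closer to O2 than to O8. The forecaster thought that C7-N6 would be clearly stretched at the transition state, since C7 would become tetrahedral and the leaving group would begin to depart.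

Now turn to the calculation. The energies and structures were obtained with a neural network potential named OrbMol v2. The potential was built to copy ωB97M-V with def2-TZVPD. A small network taught on like steps at the potential's target DFT level adjusted the electronic energies and left the geometries unchanged. Energies are gas-phase electronic energy, counted from the reactant-side minimum; at the reactant end the molecules lie together as one complex.

How large is the barrier? The reactants face an activation barrier of 5.5 kcal/mol. The blind guess of 14.0 kcal/mol for the barrier lay 8.5 kcal/mol too high. For the step as a whole, the computed figure is an energy of reaction of -20.3 kcal/mol between the minima at either end, where the products remain together as one complex. Only one starting conformer and arrangement of the partners was followed.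

What does the transition state look like? Wiberg bond orders come from GFN2-xTB. Take the new bond to the carbonyl carbon: the optimised structure shows O8-C7 at 2.03 Å in the transition structure, against an O8-C7 distance of 1.37 Å at the product end.

Where does H8 sit? The saddle point has O8-H8 with a bond order of 0.45 at the saddle and H8-O2 with a bond order of 0.38. Its geometry gives O8-H8 of length 1.17 Å at the transition state and an H8-O2 distance of 1.24 Å at the saddle point. The guess that H8 would lie closer to O2 than to O8 did not hold. The forecast of 1.10 Å for H8-O2 turned out 0.14 Å too short.

That leaves the carbonyl carbon. Around C7 the saddle point has O8-C7 with a bond order of 0.27 and C7-N6 with a bond order of 0.83. In the reactant you find C7-N6 measuring 1.47 Å in the path's first minimum, and the optimised saddle point shows a C7-N6 distance of 1.53 Å in the transition structure. The forecast of 1.85 Å for C7-N6 lay 0.32 Å too long. Electronic energies contain no zero-point energy, while a hydrogen moves in this step. At the end of this path the pyridine has left the carbon; a shallow tetrahedral adduct on the way is not ruled out at the reference level.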